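Notes to self, the pair with one swapped group. What stays put in both reactions: an anion built from a benzene ring fused to a five-membered ring in which a nitrogen is bonded to an oxygen, with a carboxylate on the five-membered ring and a fluorine on the benzene ring. The trimethylsiloxy member as drawn is `C[Si](C)(C)Oc1c[c:5]2c(cc1F)[c:6]([C:1](=[O:7])[O-:8])[n:9][o:10]2>>C[Si](C)(C)Oc1c[c:5]([O-:10])c([C:6]#[N:9])cc1F.[C:1](=[O:7])=[O:8]`, and the cyclobutyl member is `Fc1cc2[c:6]([C:1](=[O:7])[O-:8])[n:9][o:10][c:5]2cc1C1CCC1>>[O:7]=[C:1]=[O:8].Fc1cc([C:6]#[N:9])[c:5]([O-:10])cc1C1CCC1`.

Reading the drawings, both do the same thing. C1 leaves C6 and goes off as carbon dioxide, N9-O10 breaks, and the ring opens to a cyano group whose carbon is C6, and an anionic oxygen, O10, on C5.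

The one change is the group on the benzene carbon next to the fluorine-bearing carbon: trimethylsiloxy in one reaction, cyclobutyl in the other. One unsubstituted ring carbon lies between that benzene carbon and C5. The group therefore stands on no reacting atom and on no neighbour of one.

Open questions for a swap at that distance: what happens to the barrier, and does anything show up at the transition state?

Energies are needed from here on, and the level is ωB97M-V/def2-TZVP//B3LYP-D3(BJ)/ma-def2-SVP (with p functions on hydrogen) in a conductor-like polarizable continuum model of acetonitrile, the energies are given in electronic energy and a barrier is counted from the reactant at its lowest located minimum, unless something else is named; the geometries were optimised in that medium too. For this pair, going from the trimethylsiloxy member to the cyclobutyl member raises the barrier in electronic energy above the reactant at its lowest located minimum at ωB97M-V/def2-TZVP//B3LYP-D3(BJ)/ma-def2-SVP (with p functions on hydrogen) in a conductor-like polarizable continuum model of acetonitrile by 1.7 kcal/mol, from 28.6 kcal/mol to 30.3 kcal/mol.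

Now the transition states. C5 is the reacting atom with a single ring carbon between it and the group's carbon, and it carries O10. So N9-O10 is the bond to ask about, then C1-C6. For anything on how far a bond has come, bond orders are Wiberg bond orders in the IAO basis, at B3LYP-D3(BJ)/ma-def2-SVP (with p functions on hydrogen).

How do the two breaking bonds stand against each other in each member? In the first one, N9-O10 is further along than C1-C6 at the transition state of the trimethylsiloxy member. For the second, at the transition state of the cyclobutyl member, C1-C6 is less advanced than N9-O10.

And member against member, bond by bond? Here the two members are about the same in the C1-C6 distance, the N9-O10 distance, the share of its change in bond order that C1-C6 has made and the share of its change in bond order that N9-O10 has made, all at the transition state. As for the place of the saddle point along the path, the transition state is central in both members.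

Where does the step end? For the two sets of separated products, the reaction energy in electronic energy between the separate, relaxed molecules of the two sides at ωB97M-V/def2-TZVP//B3LYP-D3(BJ)/ma-def2-SVP (with p functions on hydrogen) in a conductor-like polarizable continuum model of acetonitrile for the cyclobutyl member, -21.1 kcal/mol, is higher than that for the trimethylsiloxy member, -22.8 kcal/mol.

And the barriers from the geometry calculation itself? There, the barrier in electronic energy above the reactant at its lowest located minimum at B3LYP-D3(BJ)/ma-def2-SVP (with p functions on hydrogen) in a conductor-like polarizable continuum model of acetonitrile for the trimethylsiloxy member, 22.0 kcal/mol, and that for the cyclobutyl member, 22.0 kcal/mol, are about the same.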